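In `C[C:4]#[N+:7][CH2-:9]` a methyl group sits on C4, the carbon triple-bonded to N7. N7 carries a formal positive charge, and the methylene end C9 beside it carries a formal negative charge. C4 holds a methyl group, whereas C9 holds hydrogens alone besides N7. In `C/[CH:2]=[CH:5]\[N+](=O)[O-]` the double bond joins C2, which bears a methyl group, to C5, which bears the nitro group. Two new carbon-carbon bonds must form between these molecules, and the two ends of each molecule can pair in two ways. Each way closes a five-membered ring.

One way is `C[C:4]#[N+:7][CH2-:9].C/[CH:2]=[CH:5]\[N+](=O)[O-]>>C[C:4]1=[N:7][CH2:9][C@H:5]([N+](=O)[O-])[C@@H:2]1C`: C4-C2 forms and C9-C5 forms, giving `C[C:4]1=[N:7][CH2:9][C@H:5]([N+](=O)[O-])[C@@H:2]1C`. The nitro-bearing C5 ends up beside the unsubstituted methylene carbon C9, and the methyl-bearing carbons C4 and C2 become neighbours. This is the nitro-bearing carbon at unsubstituted carbon path. The other way is `C[C:4]#[N+:7][CH2-:9].C/[CH:2]=[CH:5]\[N+](=O)[O-]>>C[C:4]1=[N:7][CH2:9][C@H:2](C)[C@@H:5]1[N+](=O)[O-]`: C4-C5 forms and C9-C2 forms, giving `C[C:4]1=[N:7][CH2:9][C@H:2](C)[C@@H:5]1[N+](=O)[O-]`. Here the nitro-bearing C5 ends up beside the methyl-bearing C4, and C2 is bonded to the methylene carbon C9. This is the nitro-bearing carbon at substituted carbon path. In either product C2-C5 drops to a single bond, N7 carries no formal charge, and a carbon-nitrogen double bond stands in the ring.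

From the structures one would expect the bonding to be dominated by charge flowing from the dipole into the alkene. The forecaster reasoned that C9 would be the nucleophilic end of the dipole and that C4 would be its electrophilic end, which is probably mistaken, since in a simple nitrile ylide the nitrile carbon, here C4, is usually the more nucleophilic end. The forecaster reasoned that the nitro group would make C2 the electrophilic site of the alkene. The forecaster thought that C5 would carry the developing negative charge and that the nitro group would stabilise it. The forecaster judged that the methyl group on C2 would be too weak a donor to overturn this polarisation. On the forecaster's premises, the best pairing should then bring C9 to C2 and C4 to C5. The forecaster argued that the other pairing would be electronically ill-suited and would set the methyl-bearing C4 beside the methyl-bearing C2. The forecaster expected that the nitro-bearing carbon at substituted carbon path would have the lower barrier.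

Unless something else is named, barriers are counted from the separated molecules and given in electronic energy, in the gas phase, at ωB97M-V/def2-TZVP//B3LYP-D3(BJ)/def2-SVP. On the barriers themselves, the blind forecast that the nitro-bearing carbon at substituted carbon path would have the lower barrier does not hold: the barrier in electronic energy above the separated molecules at ωB97M-V/def2-TZVP//B3LYP-D3(BJ)/def2-SVP in the gas phase on the nitro-bearing carbon at unsubstituted carbon path, -1.1 kcal/mol, and that on the nitro-bearing carbon at substituted carbon path, -0.5 kcal/mol, are about the same.

The next question concerns the two saddle points: how far have the new bonds come there? The bond orders are of Wiberg's kind, in the IAO basis, at B3LYP-D3(BJ)/def2-SVP. Where C4 meets C2 and C9 meets C5, C4-C2 has covered 24% of the way to its product bond order at the transition state of the nitro-bearing carbon at unsubstituted carbon path, and C9-C5 has covered 12% of the way to its product bond order. In the rival pairing, C4-C5 has covered 12% of the way to its product bond order at the transition state of the nitro-bearing carbon at substituted carbon path, and C9-C2 has covered 24% of the way to its product bond order. The transition state is early in both paths. Set side by side, the two paths are about the same in the mean share of their change in bond order that the two forming bonds have made and the synchronicity, all at the transition state.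

For the gap between the two saddle points, the barrier in electronic energy above the separated molecules at ωB97M-V/def2-TZVP//B3LYP-D3(BJ)/def2-SVP in the gas phase of the nitro-bearing carbon at substituted carbon path and that of the nitro-bearing carbon at unsubstituted carbon path lie 0.6 kcal/mol apart, which counts as about the same. The nitro-bearing carbon at unsubstituted carbon path and the nitro-bearing carbon at substituted carbon path lie too close to name a winner. For the same saddle points, the barrier in electronic energy above the separated molecules at B3LYP-D3(BJ)/def2-SVP in the gas phase on the nitro-bearing carbon at unsubstituted carbon path, -4.5 kcal/mol, and that on the nitro-bearing carbon at substituted carbon path, -4.5 kcal/mol, are about the same. Beyond them lie the two ring products, and the reaction energy in electronic energy between the separate, relaxed molecules of the two sides at ωB97M-V/def2-TZVP//B3LYP-D3(BJ)/def2-SVP in the gas phase on the nitro-bearing carbon at unsubstituted carbon path, -80.7 kcal/mol, is lower than that on the nitro-bearing carbon at substituted carbon path, -79.5 kcal/mol.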